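`[CH2:6]=[N+:2]=[N-:3].C[C:4]([N+](=O)[O-])=[CH2:1]`

Five atoms make up the ring in which the bonds change: C6, N2 and N3 from one molecule, C4 and C1 from the other. One molecule is diazomethane, `[CH2:6]=[N+:2]=[N-:3]`, a chain of three heavy atoms. C6 is a methylene end with two hydrogens, double-bonded to N2. N2 carries a formal plus charge and is double-bonded in turn to N3, the terminal nitrogen, which carries a formal minus charge. The other molecule is a small alkene with a nitro group, `C[C:4]([N+](=O)[O-])=[CH2:1]`. Its double bond runs between C1, a methylene end with two hydrogens, and C4, which has no hydrogen. C4 bears a methyl group and the nitro group, and C1 bears neither.

Laying the two drawings beside the product shows what has to happen at these atoms. Two new bonds close the ring: C6-C4 forms between the carbon end of the chain and the alkene carbon that holds the methyl and nitro groups, and N3-C1 forms between the terminal nitrogen and the methylene end of the alkene. In the same step, C6-N2 drops to a single bond and C4-C1 drops to a single bond.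

The product is `C[C@@:4]1([N+](=O)[O-])[CH2:6][N:2]=[N:3][CH2:1]1`, a five-membered ring with no formal charge on any ring atom. Going round it, C4 is bonded to C6, C6 to N2, N2 to N3, N3 to C1, and C1 back to C4. N2 and N3 are joined by a double bond. C6 and C1 are both methylene groups now, each with its two hydrogens and each bonded to one nitrogen. C4 sits between them and keeps the methyl group and the nitro group, so it ends up with four groups on it and no hydrogen.

For this reaction's class there is a card, counted over 55 reactions that we computed ourselves; as drawn, each is a 1,3-dipolar cycloaddition of a diazo compound to an alkene, and each has a path that joins its two ends; all of them are computed here along the path that bonds the substituted carbon of the alkene to the carbon end of the dipole, pair a diazo compound with a 1,1-disubstituted alkene, and vary in the group on the diazo carbon and in the second group on the carbon that bears a methyl group. Energies are electronic energies at ωB97M-V/def2-TZVP//B3LYP-D3(BJ)/def2-SVP in the gas phase; a barrier counts from the separated molecules. The card's barriers have a median of 18.8 kcal/mol; eight of ten lie between 13.5 kcal/mol and 24.3 kcal/mol. As an estimate for a member left out, the median of the others has a mean absolute error of 3.3 kcal/mol; for 47% of the members it lies within two kcal/mol. The card's estimate for this reaction, made without it, comes to 19.0 kcal/mol. Its calculated barrier is 13.1 kcal/mol. That lies under the lower end of the span of the card's middle eight tenths. The estimate is 5.9 kcal/mol too high; this miss is larger than the card's mean error, 3.3 kcal/mol. At the saddle point, for C6-C4 eight of ten of the card's reactions have 2.23 Å to 2.31 Å, the card estimates 2.27 Å, and the calculation gives 2.25 Å; for N3-C1 eight of ten of the card's reactions have 2.04 Å to 2.27 Å, the card estimates 2.12 Å, and the calculation gives 2.17 Å. Judged by how far the bond changes have come, the transition state is early.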